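Let us read the bonds that change straight off the drawing: `N[c:2]1cc[o:3][c:1]1[CH3:8]>>N[C@:2]1([CH3:8])C=C[O+:3]=[C-:1]1`. On the left we have a furan, a five-membered ring with one oxygen, that carries a methyl group and an amino group on neighbouring ring carbons. On the right the methyl group stands on the carbon that holds the amino group, and the carbon it left is drawn with a negative formal charge beside a positive oxygen. C8-C2 forms and C8-C1 breaks.

Reactant end of the path, transition state, product end: in that order, the labelled atoms' IAO charges, at B3LYP-D3(BJ)/def2-SVP, in e: C8 -0.40, -0.37, -0.39; C1 0.10, -0.11, -0.01; C2 0.05, 0.15, 0.10; O3 -0.25, -0.25, -0.19.

C1 is the ring carbon between the oxygen O3 and the amino-bearing carbon C2, the one from which the methyl group departs, and C1 is more negative at the transition state than at either end of the path: by 0.21 e than at the reactant end, by 0.10 e than at the product end.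

Once more in the order reactant end of the path, transition state, product end, the bonds that change have these Wiberg orders (IAO basis, at B3LYP-D3(BJ)/def2-SVP): C8-C2 0.00, 0.55, 0.96; C8-C1 1.04, 0.41, 0.03; C1-C2 1.52, 1.14, 1.00; C1-O3 1.06, 1.13, 1.47.

The methyl carbon C8 is bonded to one ring carbon in the left-hand structure and to its neighbour in the right-hand one, and at the transition state the bonds that form or break have gone through about the same share of their change in bond order: 57% to 62%.

In the mode that belongs to the single imaginary frequency of 507i cm-1 at the transition state, C8-C2 has the largest share of the stretching of the two forming and breaking bonds: 58%.

At C1 three of the changing bonds end: the bond to the methyl carbon, the ring bond to C2 and the ring bond to O3. The Wiberg orders of an atom's own changing bonds, summed at the reactant end of the path, then at the transition state, then at the product end: C1 (C8-C1, C1-C2 and C1-O3): 3.62, 2.68, 2.50, with a value at the transition state that is neither its lowest nor its highest by as much as 0.10.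

Of every 100 labelled atoms, in the steps computed for this set as this one was, that have two or more changing bonds and are more negative at the transition state than at either end of the path, the sum of these bonds' orders is lowest at the transition state, by 0.10 or more against both ends, in 95, neither lowest nor highest by that much in 5, and highest in 0; C1 is one of the 5 in which it is neither.

For this walk of the methyl group from one furan carbon to the next, we get from the calculation a 76.3 kcal/mol barrier in electronic energy above the minimum at the reactant end of the path at ωB97M-V/def2-TZVP//B3LYP-D3(BJ)/def2-SVP in the gas phase.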